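`F[C:4](F)([C@@H:7]1[CH2:5][CH2:6][C@:9]([CH3:2])([CH2:1][CH2:3]1)[CH2:8]Oc1cc(F)c(C(=O)NS(=O)(=O)C2CC2)cc1C1CC1)F`

A methyl group, C2, and an aryloxymethyl arm, C8, sit on the quaternary ring carbon C9, and a trifluoromethyl group, C4, sits on C7, across the ring: `F[C:4](F)([C@@H:7]1[CH2:5][CH2:6][C@:9]([CH3:2])([CH2:1][CH2:3]1)[CH2:8]Oc1cc(F)c(C(=O)NS(=O)(=O)C2CC2)cc1C1CC1)F`. The ring C9-C1-C3-C7-C5-C6 carries all three groups and is the part that moves. The motion is a cyclohexane ring passing out of its chair. In the chair, C2 on C9 is equatorial, C8 on C9 is axial and C4 on C7 is axial. Both geometries and energies are those of a neural network potential named OrbMol v2.

The forecaster began from the bare cyclohexane ring and adjusted its barrier and its boat-like minimum for the substituents. The starting chair was judged the strained one of its pair, because the trifluoromethyl group on C7 met gauche contacts with ring carbons and with hydrogens on its own face. The flexible arm on C9 was thought to cost about as much as a methyl group in the same position, since it could turn its oxygen and aryl group outward. Leaving the chair was pictured as letting C7 and C9 move so that their groups splayed outward, relieving much of the trifluoromethyl strain. The quaternary C9 was taken to give some of this back, since one of its substituents had to stay in a flagpole-like or eclipsing position. The forecaster therefore placed the end somewhat nearer the start than in the parent ring and reduced the barrier by less, as eclipsing near the quaternary centre partly offset the relief.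

A chair stands at the start and a boat-like form at the end. At the transition state the ring's puckering amplitude comes to 0.57 Å; it is 0.52 Å in the chair and 0.75 Å in the boat-like form. The potential mimics ωB97M-V with def2-TZVPD. A chair with an axial group need not be the lower of the ring's two chairs. Barriers start from the starting minimum, in gas-phase electronic energy. The calculation gives a barrier of 7.6 kcal/mol. One initial conformer stands behind the barrier. The end lies 3.2 kcal/mol above the start. The path also carries a barrier of 4.4 kcal/mol for the way back. The forecast of 9.7 kcal/mol for the barrier proved 2.1 kcal/mol too high. The forecast of 4.2 kcal/mol for end minus start proved 1.0 kcal/mol too high. The step stops short of the opposite chair, which was not computed.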